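What happens to the bonds in the step `N=[C:4]=[CH2:1].[H]/N=[C:8]1/CC[C:6]1=O>>[H]/N=[C:8]1/CC[C:6](=O)[CH2:1]/[C:4]1=N\[H]`, and what barrier does the step have? C1-C6 and C4-C8 have to be made, C6-C8 has to be broken, and C1-C4 drops to a single bond. Its class: steps of two public data sets, computed anew, in which bonds between the same elements form, break and change their order in the same pattern. One partner, `[CH2:1]=[C:4]=N`, is the parent ketenimine, a chain of three heavy atoms: C1 is its methylene end, C4 its central carbon, and a nitrogen bearing one hydrogen stands at the other end. C4 carries no hydrogen and is double-bonded to each of its two neighbours, C1 and the nitrogen. The other partner, `[H]/N=[C:8]1/CC[C:6]1=O`, is a four-membered carbocycle. Its ring holds C6, C8 and two methylene groups. C6 bears a carbonyl oxygen, C8 bears an imine nitrogen with one hydrogen, and the two carbons are joined directly by the ring bond C6-C8. Each of them has one ring methylene group as its other carbon neighbour, and these two methylene groups are bonded to each other; neither of them takes part in any bond change. In the step, the methylene end C1 bonds to the carbonyl carbon C6, and the central carbon C4 bonds to the imine carbon C8. At the saddle point the reacting atoms C1, C4, C6 and C8 form a ring of four atoms. The product has a six-membered carbocycle, in which the pair C1 and C4 stands between C6 and C8. C1 is now a ring methylene group, C6 still bears its carbonyl oxygen, and C4 and C8 are adjacent ring carbons that each bear an imine nitrogen with one hydrogen. Both barriers are electronic energies in the gas phase, counted from the separated molecules, on geometries from B3LYP-D3(BJ)/def2-SVP. The barrier of this step: 51.6 kcal/mol at B3LYP/def2-SVP; 45.3 kcal/mol at B3LYP-D3(BJ)/def2-SVP; the move, -6.3 kcal/mol. Of its class 189 steps are computed alike: for them that move has a median of -7.1 kcal/mol, and eight of ten lie between -8.6 kcal/mol and -5.6 kcal/mol: this step lies inside that span. Add the class's median to a barrier at B3LYP/def2-SVP: in eight of ten or more of these steps the sum lay within 1.5 kcal/mol of the barrier at B3LYP-D3(BJ)/def2-SVP; on a next step of the class allow for as much. For this step the sum is 44.5 kcal/mol and the barrier at B3LYP-D3(BJ)/def2-SVP 45.3 kcal/mol: 0.8 kcal/mol apart, within the allowance; with nothing added the two barriers lie 6.3 kcal/mol apart; this step is itself among the 189 steps counted.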